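`CC[C:8]#[N+:2][O-:4].C[C:1](F)=[CH2:7]>>CC[C:8]1=[N:2][O:4][CH2:7][C@@:1]1(C)F`

`Fc1ccc([C:8]#[N+:2][O-:4])cc1.C[C:1](F)=[CH2:7]>>C[C@:1]1(F)[C:8](c2ccc(F)cc2)=[N:2][O:4][CH2:7]1`

The pair shown is made of two reactions of a single class: each time, from left to right as drawn, a 1,3-dipolar cycloaddition of a nitrile oxide to an alkene.

One swap separates the two: the ethyl member carries an ethyl group where the 4-fluorophenyl member carries a 4-fluorophenyl group. Notes for both reactions, then. Left-hand side: two separate molecules. One is the nitrile oxide, the chain C8, N2, O4, with a triple bond C8-N2, a formal plus charge on N2 and a formal minus charge on O4. The other is the alkene: C1 bears a methyl group and a fluorine and is double-bonded to the methylene end C7. Right-hand side: one molecule, holding a five-membered ring of C8, N2, O4, C7 and C1. Two new bonds, C8-C1 and O4-C7, close that ring. C1-C7 drops to a single bond. The triple bond C8-N2 is now a double bond, and the formal charges on N2 and O4 are gone. The changed group sits on C8 on both sides, directly on an atom whose bonds change: on the left it is bonded to the carbon of the triple bond, on the right to the ring carbon holding the new bond to C1 and the double bond to N2. In the 4-fluorophenyl member, the fluorine of that group stands para to the benzene ring carbon bonded to C8.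

The four numbers rest on the structures optimised at B3LYP-D3(BJ)/def2-SVP, on which the harmonic frequencies are computed at the same level; neither the level nor the medium changes: each number is a reaction energy at B3LYP-D3(BJ)/def2-SVP in the gas phase; both reaction energies are defined alike: the difference between the separate, relaxed molecules of the two sides, with the left-hand side subtracted; lower means more negative or less positive, and a lower member is named only where the two differ by more than 1.0 kcal/mol; each free energy is that of ideal gases at 1 atm and 298.15 K; a product that is one molecule has less free motion than the two reactants had, and only the free energy counts that loss of entropy.

Taken in electronic energy, the reaction energy is -40.0 kcal/mol in the ethyl member's case and -40.3 kcal/mol in the 4-fluorophenyl member's; the two differ by 0.3 kcal/mol: too close to call.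

In free energy the reaction energy of the ethyl member is -22.2 kcal/mol and that of the 4-fluorophenyl member -23.8 kcal/mol, so that the 4-fluorophenyl member lies 1.6 kcal/mol lower.

The difference, the 4-fluorophenyl member's reaction energy less the ethyl member's, is itself a reaction energy: that of a formal exchange, the 4-fluorophenyl member's reaction run forwards and the ethyl member's run backwards.

As the kind of energy changes, the ethyl member's reaction energy shifts by +17.8 kcal/mol, the 4-fluorophenyl member's by +16.5 kcal/mol; the difference between the two changes by 1.3 kcal/mol, from -0.3 kcal/mol to -1.6 kcal/mol.

From 961 reactions of this class 865 pairs were formed and counted: 0.5 kcal/mol is the median size of a difference's change, 17.2 kcal/mol that of a reaction energy's shift; in eight pairs out of ten the change is 1.0 kcal/mol or less; for the 624 pairs that can be ranked in electronic energy, the ranking in free energy is the same in 553, reversed in none and too close to call in 71; this pair is one of the pairs counted for the class.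

If a pair is a new one of this class, no correction is applied: the difference in electronic energy is taken over in free energy, and eight times out of ten that misses by 1.0 kcal/mol or less; of the 624 ranked pairs the ranking survives in 553; a difference changes by 0.5 kcal/mol in the median, a reaction energy on its own shifts by 17.2 kcal/mol: at least twice as much; what is measured is the change of the kind of energy, not the error of the harmonic treatment.

This pair's own difference changes by 1.3 kcal/mol between the two settings, outside the rule's 1.0 kcal/mol; the call is too close in electronic energy; in free energy the lower reaction energy belongs to the 4-fluorophenyl member.

How often such an estimate holds was counted on some computed cases of the class; for further cases it may hold less often.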